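The problem as set: take `CC(C)(O)[CH2:7][CH2:2][C:8](C)=O>>C[CH:8]=O.CC(C)(O)[CH:7]=[CH2:2]`. How high is the barrier, and what is the reaction energy? Both are wanted in the following convention. The RGD1 data set reports no path followed from this saddle point at a DFT level; it assigned the saddle point to this reaction with a trained classifier. The saddle point and the energies are the set's: electronic energies at B3LYP-D3/TZVP in the gas phase, each side as the set optimised it, each molecule on its own. Ours, at B3LYP-D3(BJ)/def2-SVP on the set's geometries, are the bond orders (Wiberg, IAO basis) and the IAO charges.

I read the structures. The reactant is `C[C:8](=O)[CH2:2][CH2:7]C(C)(C)O`. The products are `C[CH:8]=O` and `[CH2:2]=[CH:7]C(C)(C)O`. I list the changes. C8-H7 forms. C7-H7 breaks. C2-C8 breaks. C7-C2 rises to a double bond. The acyl carbon C8 is bonded to C2 in the reactant and carries the former H7 in the product. I commit to that.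

What kind of transition state? The reacting atoms C8, C2, C7 and H7 form a ring of four atoms.

How high should this be? The forecaster reasoned that a ring this small makes the electron reorganisation unfavourable. It reasoned that two strong sigma bonds would have to be largely given up before the new bonds pay anything back. The forecaster thought that the acyl group should soften the cost slightly. A very high barrier was expected.

Where should the hydrogen sit? The forecaster pictured H7 bridging C7 and C8 with both distances stretched. It reasoned that the saddle point should lean toward the products, so H7 should be nearer to C8.

Now the energies. The calculation finds an 81.1 kcal/mol barrier above the reactant. On the height: the blind forecast of 90.0 kcal/mol for the barrier lies 8.9 kcal/mol over the calculated value. The two sides differ by a reaction energy that comes to 30.3 kcal/mol. The way back has a 50.8 kcal/mol reverse barrier above the separate products.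

Next the geometry. The optimised saddle point shows C8-H7 at 1.23 Å and C7-H7 at 1.65 Å and C2-C8 at 1.78 Å at the transition state. The forecast of 1.35 Å for C8-H7 is 0.12 Å longer than the calculated value and counts as a hit. As to the bond that breaks at hydrogen, the forecast of 1.55 Å for C7-H7 is 0.10 Å shorter than the calculated value and counts as a hit.

How far has each bond come? C8-H7 stands at 69% of its change in bond order, and C7-H7 stands at 77% of its change in bond order. For the carbon-carbon bond, C2-C8 stands at 36% of its change in bond order. This is a late transition state.

Answer: a barrier of 81.1 kcal/mol above the reactant at B3LYP-D3/TZVP; a reaction energy of 30.3 kcal/mol at B3LYP-D3/TZVP.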